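`C=C/[CH:2]=[C:4](c1cccc(F)c1)\[CH:8]=[CH:3]/[CH3:7]>>C=C[CH2:2]/[C:4](c1cccc(F)c1)=[CH:8]\[CH:3]=[CH2:7]`

`C=C/[CH:2]=[C:4](CC)\[CH:8]=[CH:3]/[CH3:7]>>C=C[CH2:2]/[C:4](CC)=[CH:8]\[CH:3]=[CH2:7]`

Taken from left to right as drawn, the one reaction is a [1,5]-sigmatropic hydrogen shift and so is the other.

The 3-fluorophenyl member and the ethyl member share one open carbon chain and one set of bond changes along it. On the left-hand side of each reaction, a vinyl group stands on C2, C2 is double-bonded to C4, C4 is singly bonded to C8, C8 is double-bonded to C3, and C3 carries the methyl carbon C7, which holds H7. The right-hand side has the new bond H7-C2, and H7-C7 is lost. C7-C3 rises to a double bond, and so does C8-C4. C3-C8 drops to a single bond, and so does C4-C2. C2 is then a methylene carbon between the vinyl group and C4, and C7 is a methylene carbon at the end of the chain. The one group that is changed stands on C4: a 3-fluorophenyl group in the 3-fluorophenyl member, an ethyl group in the ethyl member. On both sides of each reaction it sits on C4, an atom whose bonds change. C4 is next to C2, the carbon that holds H7 on the right-hand side, and three bonds from C7, the carbon that holds H7 on the left-hand side.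

Reactants and products keep their gas-phase structures, and the solvent model is applied to these in a single-point calculation; one definition serves both members: right-hand side less left-hand side, taken between the reactant and the product, each at its lowest located minimum; a difference of 1.0 kcal/mol or less is too close to call; above that, the lower reaction energy is the more negative or less positive one; the level B3LYP-D3(BJ)/def2-SVP and electronic energy are common to the four reaction energies.

Taken in the gas phase, the reaction energy is 5.7 kcal/mol in the 3-fluorophenyl member's case and 4.3 kcal/mol in the ethyl member's; the ethyl member's reaction energy is the lower of the two, by 1.4 kcal/mol.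

In a conductor-like polarizable continuum model of acetonitrile the 3-fluorophenyl member shows a reaction energy of 4.7 kcal/mol, the ethyl member one of 3.9 kcal/mol: too close to call, the difference being 0.8 kcal/mol.

Subtracting the 3-fluorophenyl member's reaction energy from the ethyl member's gives the energy of a formal exchange: the ethyl member's reaction forwards, the 3-fluorophenyl member's backwards.

The step from the gas phase to the conductor-like model of acetonitrile changes the reaction energy of the 3-fluorophenyl member by -1.0 kcal/mol and that of the ethyl member by -0.4 kcal/mol; the difference was -1.4 kcal/mol and becomes -0.8 kcal/mol: a change of 0.6 kcal/mol.

Within the class (146 counted pairs from 105 reactions), this change of medium shifts a reaction energy by 0.4 kcal/mol and the difference within a pair by 0.3 kcal/mol, median sizes; in eight pairs out of ten the difference changes by at most 0.7 kcal/mol; 81 pairs can be ranked in the gas phase, and in the conductor-like model of acetonitrile the ranking is unchanged in 62, reversed in none and lost, as too close, in 19; this pair was itself counted.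

Looking ahead to the next pair of this class, estimate the difference in the conductor-like model of acetonitrile by the one in the gas phase; eight times out of ten the two lie within 0.7 kcal/mol; the ranking is kept in 62 of 81 ranked pairs; one reaction energy alone shifts by 0.4 kcal/mol in the median, more than the 0.3 kcal/mol of a difference but short of double; agreement between the two settings is counted; the accuracy of the continuum model is a separate matter.

In this pair the difference changes by 0.6 kcal/mol, within the rule's 0.7 kcal/mol; the ranking that can be given in the gas phase, with the ethyl member lower, is too close to call in the conductor-like model of acetonitrile.

How often such an estimate holds was counted on some computed cases of the class; for further cases it may hold less often.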